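`[CH2:3]=[NH+:5][CH2-:2].Fc1ccccc1C[C:6]#[CH:7]`

Bonds to make: C3-C7 and C2-C6, as drawn in `[CH2:3]=[NH+:5][CH2-:2].Fc1ccccc1C[C:6]#[CH:7]>>Fc1ccccc1C[C:6]1=[CH:7][CH2:3][NH:5][CH2:2]1`. C3-N5 drops to a single bond, and C7-C6 goes from the triple bond of the alkyne to the double bond of the ring.

Now each partner by itself. In `[CH2:3]=[NH+:5][CH2-:2]`, N5 sits between C3 and C2 and carries the plus charge and a hydrogen, while C2 carries the minus charge. C3 is the methylene end, joined to N5 by the double bond. C3 and C2 each bear two hydrogens. In `Fc1ccccc1C[C:6]#[CH:7]`, C7 is the terminal carbon with its hydrogen, and C6 carries the methylene link to the fluorinated benzene ring, with the fluorine ortho to that link. Counting along the first partner gives C3, N5, C2, three atoms in a row; the alkyne supplies C7 and C6, two more. In `Fc1ccccc1C[C:6]1=[CH:7][CH2:3][NH:5][CH2:2]1` the formal charges are gone and N5 still has its hydrogen. The new ring there runs C6, C7, C3, N5, C2, five atoms, with the double bond between C6 and C7 and the fluorinated benzyl group on C6. So C3 ends up on the hydrogen-bearing alkyne carbon and C2 on the substituted one.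

The step drawn here, read from left to right, is a 1,3-dipolar cycloaddition of an azomethine ylide to an alkyne.

Unless the sentence names something else, read every energy as electronic energy at B3LYP-D3(BJ)/def2-SVP in the gas phase and every barrier as measured from the complex of the two partners. The bond orders are of Wiberg's kind, in the IAO basis.

The atoms to watch are C3 and C7 on one side, C2 and C6 on the other: at 1% of the stretch of the path in which the bonds change, the electronic energy at B3LYP-D3(BJ)/def2-SVP in the gas phase is 4.3 kcal/mol above the complex of the two partners, with C3-C7 at 2.88 Å (bond order 0.06), C2-C6 at 2.88 Å (0.05).

Where does the transition state lie? The transition state comes at 30% of the stretch of the path in which the bonds change.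

How high is that saddle point? The calculation has a barrier that comes to 7.0 kcal/mol above the complex of the two partners, in electronic energy at B3LYP-D3(BJ)/def2-SVP in the gas phase. Beside it stands a barrier that comes to 7.4 kcal/mol above the complex of the two partners, in electronic energy at ωB97M-V/def2-TZVP//B3LYP-D3(BJ)/def2-SVP in the gas phase.

How far have the two new bonds come at the transition state? The two forming bonds have made 20% of their change in bond order at the transition state, on average: by that measure (under 40% early, over 60% late) it is early; where it lies on the way, in per cent of the stretch, is another measure.

And do C3-C7 and C2-C6 change together or one after the other? Along the path C3-C7 and C2-C6 change together. Along the path the bonds change in one stage.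

Back to C3 and C7, and to C2 and C6: at 48% of the stretch of the path in which the bonds change, the electronic energy at B3LYP-D3(BJ)/def2-SVP in the gas phase is 2.5 kcal/mol above the complex of the two partners, with C3-C7 at 2.29 Å (bond order 0.44), C2-C6 at 2.27 Å (0.43).

From the point at 48% of that stretch the energy has 77.7 kcal/mol yet to fall to the minimum at the product end of the path. The step carries a -75.2 kcal/mol reaction energy between the minima at the two ends of the path, in electronic energy at B3LYP-D3(BJ)/def2-SVP in the gas phase.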